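Faced with `c1ccc([C@H:2]([F:4])[CH2:6][SiH3:7])nc1>>[F:4][SiH3:7].c1ccc([CH:2]=[CH2:6])nc1`, one would first think of a silicon atom passing from C6 over to F4. The step drawn here, read from left to right, is a four-centre beta-elimination of a 2-substituted ethylsilane. On the left stands one molecule. A pyridine ring carries, on the ring carbon next to the nitrogen, the carbon C2, and C2 bears F4 and one hydrogen atom. C2 is bonded to the methylene carbon C6, and C6 bears the silyl group around Si7. C2 is a stereocentre, the only one in the molecule. On the right stand two molecules: a silane with fluorine on silicon, and an alkene whose C2 end still carries the pyridine ring. Comparing the two sides atom by atom, Si7-F4 forms, Si7-C6 and C2-F4 break, and C6-C2 rises to a double bond. C2 keeps its hydrogen and its bond to the ring, and C6 keeps its two hydrogens. The ring is drawn alike on both sides, and none of its atoms takes part in the changes drawn.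

The forecaster reasoned that the strong silicon-fluorine bond would be the driving force of the step. It reasoned that the fluoride would have to be pulled from carbon with no external nucleophile, and it judged the height of the barrier from that. The forecaster thought that silicon could expand its coordination, so that the fluoride could attack silicon with the silicon-carbon bond still largely intact. The forecaster expected a strongly exothermic step because the silicon-fluorine bond should be much stronger than the carbon-fluorine bond. It concluded that the transition state should therefore come before the midpoint of the path. At such a point C2-F4 would be clearly stretched from its length in the reactant, and Si7-F4 would still be long beside its length in the product. The forecaster concluded that the transition state would be early.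

The calculation now takes over. Unless something else is named, an energy here is an electronic energy at ωB97M-V/def2-TZVP on geometries from B3LYP-D3(BJ)/def2-SVP in the gas phase, and a barrier is counted from the minimum at the reactant end of the path. The path runs in one stage. The height of the climb can be read at several levels. Keeping the structures of the saddle point and of the minima on both sides as B3LYP-D3(BJ)/def2-SVP gave them, the barrier in electronic energy above the minimum at the reactant end of the path in the gas phase is 33.6 kcal/mol at B3LYP-D3(BJ)/def2-SVP, 32.2 kcal/mol at B3LYP/6-31G(d), 32.3 kcal/mol at B3LYP-D3(BJ)/6-31G(d), 38.9 kcal/mol at M06-2X/6-31G(d) and 31.7 kcal/mol at ωB97M-V/def2-TZVP. The blind forecast of 30.0 kcal/mol for the barrier in electronic energy above the minimum at the reactant end of the path at ωB97M-V/def2-TZVP//B3LYP-D3(BJ)/def2-SVP in the gas phase was 1.7 kcal/mol too low, which counts as a hit. The step as a whole comes with a -17.6 kcal/mol reaction energy in electronic energy between the minima at the two ends of the path at ωB97M-V/def2-TZVP//B3LYP-D3(BJ)/def2-SVP in the gas phase. Solvent enters through continuum models applied to the same climb. Going from the gas phase to a conductor-like polarizable continuum model of toluene at B3LYP-D3(BJ)/def2-SVP, in electronic energy, lowers the barrier, counted from the reactant at its lowest located minimum, by 2.4 kcal/mol. Going from the gas phase to a conductor-like polarizable continuum model of acetonitrile at B3LYP-D3(BJ)/def2-SVP, in electronic energy, lowers the barrier, counted from the reactant at its lowest located minimum, by 4.5 kcal/mol.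

The geometry of the saddle point is the next question. The path begins with C2-F4 measuring 1.40 Å at the reactant end of the path, and next comes C2-F4 measuring 1.93 Å at the transition state. The forecast of 1.95 Å for C2-F4 was 0.02 Å too long, which counts as a hit. Seen from the other end of the path, fluorine and silicon show Si7-F4 measuring 1.63 Å at the product end of the path, and next comes Si7-F4 measuring 1.89 Å at the transition state. The forecast of 2.05 Å for Si7-F4 was 0.16 Å too long. The bond from silicon to carbon shows Si7-C6 measuring 1.90 Å at the reactant end of the path and then Si7-C6 measuring 2.07 Å at the transition state.

How far each bond has changed is a question for bond orders, and the charges belong beside them. By bond order is meant the Wiberg bond order in the IAO basis, by charge the IAO charge, at B3LYP-D3(BJ)/def2-SVP. The three bonds in play show an Si7-F4 bond order of 0.34 at the transition state, an Si7-C6 bond order of 0.56 and a C2-F4 bond order of 0.29. Beside them stands a C6-C2 bond order of 1.31. The bond order of Si7-C6 at the transition state, 0.56, is larger than that of C2-F4, 0.29. Fluorine carries -0.33 e on F4 at the reactant end of the path and then -0.52 e on F4 at the transition state. Silicon carries 0.62 e on Si7 at the reactant end of the path and then 0.79 e on Si7 at the transition state. Bond by bond, Si7-F4 has made 47% of its change in bond order, Si7-C6 has made 39% of its change in bond order, and C2-F4 has made 66% of its change in bond order. At the transition state, C2-F4 is further along than Si7-C6. The three forming and breaking bonds have made 51% of their change in bond order on average at the transition state, and the step has a synchronicity of 0.85 at the transition state. The blind forecast that the transition state would be early does not hold: the transition state is central.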